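Look at `Clc1cccc([C:7]([CH:10]=[C:1]=[O:8])=[O:3])c1.C[C:6]#[CH:5]>>C[c:6]1[o:3][c:7](-c2cccc(Cl)c2)[cH:10][c:1](=[O:8])[cH:5]1` and name the bonds that have to be made and broken. The step drawn here, read from left to right, is a [4+2] cycloaddition of an alpha-oxoketene with an alkyne to a 4H-pyran-4-one. Two bonds form, O3-C6 and C1-C5, and neither pair of atoms is bonded on the left. No bond breaks outright.

What are the two molecules? The left-hand one, `[O:8]=[C:1]=[CH:10][C:7](=[O:3])c1cccc(Cl)c1`, is built on the ketone carbon C7, which carries the carbonyl oxygen O3 and a chlorophenyl ring. The chlorine stands meta to C7 on that ring, and no bond of the ring is among those that change. A single bond joins C7 to C10, a carbon with one hydrogen. A double bond joins C10 to C1, the ketene carbon, and C1 is doubly bonded to O8. The other molecule, `[CH:5]#[C:6]C`, is propyne: C6 carries the methyl group, C5 is the terminal carbon with its hydrogen, and a triple bond joins the two.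

Which end of the alkyne goes where? O3 joins C6, the carbon with the methyl group, and C1 joins C5, the terminal carbon. The ketene molecule brings four atoms of the new ring, O3, C7, C10 and C1, and the alkyne brings two, C6 and C5.

What happens to the bonds already there? O3-C7 drops to a single bond. C7-C10 rises to a double bond. C10-C1 drops to a single bond. C6-C5 drops to a double bond.

And what do you have on the right? A new six-membered ring of those atoms, with O3 as the ring oxygen. C7 bears the chlorophenyl ring, C6 the methyl group, C10 and C5 one hydrogen each, and C1 bears O8 as a carbonyl oxygen outside the ring.

Both barriers count from the separated molecules, at B3LYP-D3(BJ)/def2-SVP, with geometries and harmonic frequencies of that level, as ideal gases at 298.15 K and 1 atm each; in this class two molecules meet at the saddle point. From electronic to Gibbs free energy a barrier adds three changes: zero-point energy, thermal enthalpy, and entropy times minus the temperature. In electronic energy 11.9 kcal/mol, in free energy 24.2 kcal/mol: this reaction's correction comes to +12.3 kcal/mol. Two molecules become one unit at the saddle point, so free motion turns into vibration: the entropy term alone comes to +12.0 kcal/mol. 239 reactions counted for the class: a median correction of +12.7 kcal/mol, four in five between +11.4 kcal/mol and +13.9 kcal/mol; here it lies inside that range. Adding 12.7 kcal/mol to the electronic barrier of each of these reactions gave the one in free energy to within 1.3 kcal/mol in at least four cases in five: the margin to keep. Here: 24.6 kcal/mol by the sum, 24.2 kcal/mol by the calculation: 0.4 kcal/mol apart, inside the margin. B3LYP-D3(BJ)/def2-SVP puts this step's electronic barrier too low: on the same geometries ωB97M-V/def2-TZVP gives 19.5 kcal/mol.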